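`CC(=O)O/[CH:7]=[CH:9]/COC/[CH:3]=[CH:4]/[CH:2]=[CH2:6]`

Let us start with the bonds, class. Two bonds have to be made: C6-C7 forms and C3-C9 forms. Nothing is broken outright, but four bonds change their order as drawn. C6-C2 drops to a single bond, C4-C3 drops to a single bond, C7-C9 drops to a single bond, and C2-C4 rises to a double bond.

Here is the molecule you are looking at: `CC(=O)O/[CH:7]=[CH:9]/COC/[CH:3]=[CH:4]/[CH:2]=[CH2:6]`. Read it from the right. C6, C2, C4 and C3 make up a chain of four carbons with two double bonds. C3 is tied through a methylene, an ether oxygen and another methylene to C9. C9 is doubly bonded to C7, and C7 carries the acetate oxygen. Everything sits in one molecule, so the two new bonds close rings. What comes out? This: `CC(=O)O[C@H:7]1[CH2:6][CH:2]=[CH:4][C@H:3]2COC[C@@H:9]21`. You find a six-membered carbon ring with one double bond, and sharing an edge with it a five-membered ring that holds the ether oxygen.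

Now write down what is open. How high is the top of the path? Where on the path does the transition state lie? How long are the two forming bonds there, and how long are they at the product end?

Two conventions, then we walk. On words, by bond order is meant the Wiberg bond order in the IAO basis. On energies, unless something else is named, an energy here is an electronic energy at B3LYP-D3(BJ)/def2-SVP in the gas phase, and a barrier is counted from the minimum at the reactant end of the path.

Go to the top of the path and keep your eyes on the two gaps, the one between C6 and C7 and the one between C3 and C9. The optimised path has this point: 46% into the stretch of the path in which the bonds change, the electronic energy at B3LYP-D3(BJ)/def2-SVP in the gas phase stands at 22.3 kcal/mol above the minimum at the reactant end of the path; C6-C7 is 2.35 Å long (bond order 0.33), C3-C9 is 2.14 Å long (0.37). The shape of this transition state is trans. Where does it lie on the path? The transition state comes at 46% of the stretch of the path in which the bonds change. How is that position to be called? Judged by how far the bond changes have come, the transition state is early.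

So how high is the climb? The calculation finds a 22.3 kcal/mol barrier in electronic energy above the minimum at the reactant end of the path at B3LYP-D3(BJ)/def2-SVP in the gas phase. With the energy taken again on the same geometry, the result is a 27.2 kcal/mol barrier in electronic energy above the minimum at the reactant end of the path at ωB97M-V/def2-TZVP//B3LYP-D3(BJ)/def2-SVP in the gas phase.

Is there a stop on the way, an intermediate to look for? The path runs in one stage.

When is each new bond midway through its change? For one of them, C6-C7 is half changed at 56% of the stretch of the path in which the bonds change. For the other, C3-C9 is half changed at 53% of that stretch.

Now walk on to the product end. Look at the same two distances once more, and at where the energy stands with both rings closed: 97% into the stretch of the path in which the bonds change, the electronic energy at B3LYP-D3(BJ)/def2-SVP in the gas phase stands at 18.9 kcal/mol below the minimum at the reactant end of the path; C6-C7 is 1.74 Å long (bond order 0.92), C3-C9 is 1.62 Å long (0.92).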